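The bonds to be made and broken are read from the labelled reaction `C[C:6]#[N+:3][S-:4].C[C:2](C)=[CH:8]C=O>>C[C:6]1=[N:3][S:4][C:2](C)(C)[C@H:8]1C=O`. As drawn, from left to right, this step is a 1,3-dipolar cycloaddition of a nitrile sulfide to an alkene. C6-C8 and S4-C2 are the two new bonds on the product side. No pair of bonded atoms is parted outright: what is gone is one bond from each of two multiple bonds. C8-C2 drops to a single bond, and C6-N3, drawn triple in the nitrile sulfide, is drawn double in the product. The nitrile sulfide is a chain of C6, N3 and S4, with a methyl group on C6, a formal positive charge on N3 and a formal negative charge on S4. The alkene is an unsaturated aldehyde: C2 bears two methyl groups, and C8 bears one hydrogen and the formyl group. The product is a neutral five-membered ring of C6, N3, S4, C2 and C8, and it holds every atom of both reactants. In this ring, C2 carries S4, C8 and the two methyl groups. C8 carries four different groups and is drawn as a stereocentre of one configuration, whereas neither reactant is drawn with a stereocentre. The two levels differ in how the energy is computed, not in the structures: the geometries are those of B3LYP-D3(BJ)/def2-SVP; the energies are electronic, in the gas phase; each reaction energy is taken between the separate, relaxed molecules of the two sides. This step's reaction energy is -36.0 kcal/mol at B3LYP-D3(BJ)/def2-SVP and -45.4 kcal/mol at ωB97M-V/def2-TZVP; that is a shift of -9.4 kcal/mol. Among the 792 steps counted for this class, the median shift is -7.6 kcal/mol and eight of ten fall between -9.4 kcal/mol and -6.3 kcal/mol; this step, one of those counted, lies at the lower end of that span. For a further step in this class, take 7.6 kcal/mol off its reaction energy at B3LYP-D3(BJ)/def2-SVP to estimate the one at ωB97M-V/def2-TZVP, usually to within 1.8 kcal/mol, as far as that span reaches from the median; what the margin covers is the shift's spread among the counted steps, not the error of either level. Worked on this step, -36.0 kcal/mol less 7.6 kcal/mol makes -43.6 kcal/mol; the calculation at ωB97M-V/def2-TZVP has -45.4 kcal/mol; the two values lie 1.8 kcal/mol apart, inside the margin.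

How often such an estimate holds was counted on some computed cases of the class; for further cases it may hold less often.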